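On seeing `Oc1c[nH:3][cH:7][cH:1]1` beside `OC1=C[NH2+:3][C-:7]=[CH:1]1`, the forecaster thought of a hydrogen shift between two ring atoms that are bonded to each other. The drawn structures show that much directly. H7 sits on C7, the ring carbon next to N3, and N3 already carries one hydrogen. In the product the former H7 stands on N3, which now bears two hydrogens and a formal positive charge, and C7 is left with a formal negative charge. C7-H7 breaks and N3-H7 forms, and the three atoms N3, C7 and H7 make up a ring of three at the transition state. No fragment leaves the molecule. The hydroxyl group stands on a ring carbon that is joined to C1 and is bonded neither to N3 nor to C7.

The forecaster reasoned that the reactant would be held down by delocalization of the nitrogen lone pair into the ring. It reasoned that the product would give this up and would pay in addition for separating two charges on neighbouring atoms. The closeness of the two opposite charges was expected to return some stabilization, but the forecaster judged that this would not cover the cost. From so costly a product the forecaster inferred that the saddle point should lie close to the product in geometry. The forecaster argued further that a hydrogen bridging one ring bond would overlap poorly with both ends and should be costly by itself. Both costs were expected to go into the barrier. For the geometry, the forecaster pictured a carbon-hydrogen bond that would be clearly stretched, and it expected the new bond to nitrogen to be already fairly short.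

The geometry comes first. The calculation gives C7-H7 measuring 1.09 Å at the reactant end of the path and N3-H7 measuring 1.03 Å at the product end of the path as the two undisturbed bonds to H7. At the saddle point it finds N3-H7 at 1.19 Å and C7-H7 at 1.42 Å at the transition state. For the electronic side, by bond order is meant the Wiberg bond order in the IAO basis, by charge the IAO charge, at B3LYP-D3(BJ)/def2-SVP. The calculation gives an N3-H7 bond order of 0.51 at the transition state and a C7-H7 bond order of 0.35, and on average the two forming and breaking bonds stand at 61% of their change in bond order. The ring bonds at C7 respond as well, with an N3-C7 bond order of 0.96 and a C7-C1 bond order of 1.62. On the migrating hydrogen the calculation places a charge of 0.14 e on H7 at the reactant end of the path and a charge of 0.27 e on H7 at the transition state. The carbon that it leaves carries a charge of -0.10 e on C7 at the reactant end of the path and a charge of -0.30 e on C7 at the transition state. As for the course of the reaction, the path has a single stage.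

The question of height remains, and what follows is electronic energy at M06-2X/def2-TZVP on geometries from B3LYP-D3(BJ)/def2-SVP in the gas phase wherever nothing else is named, with each barrier counted from the minimum at the reactant end of the path. The calculation gives an 85.6 kcal/mol barrier in electronic energy above the minimum at the reactant end of the path at M06-2X/def2-TZVP//B3LYP-D3(BJ)/def2-SVP in the gas phase. The ylide end of the path lies at a reaction energy of 71.0 kcal/mol in electronic energy between the minima at the two ends of the path at M06-2X/def2-TZVP//B3LYP-D3(BJ)/def2-SVP in the gas phase.

Now the verdicts, guess by guess. On the height of the climb, the blind forecast of 72.0 kcal/mol for the barrier in electronic energy above the minimum at the reactant end of the path at M06-2X/def2-TZVP//B3LYP-D3(BJ)/def2-SVP in the gas phase came out 13.6 kcal/mol too low. On where the saddle point lies along the path, the blind forecast that the transition state would be late holds: this is a late transition state. On the bond to nitrogen, the blind forecast of 1.25 Å for N3-H7 at the transition state came out 0.06 Å too long, which counts as a hit. On the bond to carbon, the forecast of 1.38 Å for C7-H7 came out 0.04 Å too short, which counts as a hit.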